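`CC(C)/[CH:2]=[S+:1]/[O-:4].CCOC(=O)C[C:3]#[CH:7]>>CCOC(=O)C[C:3]1=[CH:7][C@@H:2](C(C)C)[S:1][O:4]1`

`CC(C)/[CH:2]=[S+:1]/[O-:4].CC(=O)OCC[C:3]#[CH:7]>>CC(=O)OCC[C:3]1=[CH:7][C@H:2](C(C)C)[S:1][O:4]1`

The two reactions shown share their class: either one, taken from left to right as drawn, is a 1,3-dipolar cycloaddition of a sulfine (a thiocarbonyl oxide) to an alkyne.

Both reactions start from the same sulfine, with an isopropyl group on C2, a double bond C2-S1, and O4 on S1; as drawn, S1 carries a plus charge and O4 a minus charge. Its partner in both is a terminal alkyne, C3 triple-bonded to C7, with a hydrogen on C7 and a methylene on C3. On the right-hand side each member has one ring of five atoms, S1, O4, C3, C7 and C2, and the formal charges are gone. Two bonds form, C2-C7 and O4-C3. C2-S1 drops to a single bond, and C3-C7, triple on the left, is a double bond on the right. The one group that changes hangs on that methylene. In the ethoxycarbonyl member the methylene bears the ethoxycarbonyl group, attached through its carbonyl carbon. In the acetoxymethyl member it bears the acetoxymethyl group, attached through a second methylene whose oxygen carries an acetyl group. On both sides of each reaction the changed group stands on the methylene, one atom removed from C3, and on none of the atoms whose bonds change.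

Both reaction energies are defined alike: the difference between the separate, relaxed molecules of the two sides, with the left-hand side subtracted; what is compared throughout is the electronic reaction energy in the gas phase; which member has the lower, that is the more negative, reaction energy is said only for differences above 1.0 kcal/mol; the same structures, those optimised at B3LYP-D3(BJ)/def2-SVP, are used at both levels.

Taken at B3LYP/def2-SVP, the reaction energy is -61.2 kcal/mol in the ethoxycarbonyl member's case and -59.3 kcal/mol in the acetoxymethyl member's: the ethoxycarbonyl member is lower in reaction energy by 1.9 kcal/mol.

At B3LYP-D3(BJ)/def2-SVP the ethoxycarbonyl member shows a reaction energy of -69.8 kcal/mol, the acetoxymethyl member one of -69.9 kcal/mol: a difference of 0.1 kcal/mol, too close to call.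

The difference, the acetoxymethyl member's reaction energy less the ethoxycarbonyl member's, is itself a reaction energy: that of a formal exchange, the acetoxymethyl member's reaction run forwards and the ethoxycarbonyl member's run backwards.

From B3LYP/def2-SVP to B3LYP-D3(BJ)/def2-SVP, -8.6 kcal/mol is the shift of the ethoxycarbonyl member's reaction energy and -10.6 kcal/mol that of the acetoxymethyl member's: the difference goes from +1.9 kcal/mol to -0.1 kcal/mol, a change of 2.0 kcal/mol.

In this class, where 566 pairs of 461 reactions are counted, by size, reaction energies shift by 8.4 kcal/mol in the median and differences change by 0.7 kcal/mol; eight in ten differences change by no more than 1.3 kcal/mol; ranking is possible at B3LYP/def2-SVP for 429 pairs: at B3LYP-D3(BJ)/def2-SVP the ranking comes out the same in 390, opposite in 1, too close to call in 38; that count includes this pair.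

Given a further pair from this class, carry the difference at B3LYP/def2-SVP over unchanged; eight times out of ten the difference at B3LYP-D3(BJ)/def2-SVP lies within 1.3 kcal/mol of that; of the 429 ranked pairs the ranking survives in 390; the 0.7 kcal/mol of a difference compares with 8.4 kcal/mol for a reaction energy on its own: at least double; the 1.3 kcal/mol reflects how the differences scatter, not how accurate either level is.

For this pair the rule is off by 2.0 kcal/mol, a miss outside the 1.3 kcal/mol that covers eight pairs in ten; at B3LYP/def2-SVP the lower reaction energy belongs to the ethoxycarbonyl member; at B3LYP-D3(BJ)/def2-SVP the call is too close.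

How often such an estimate holds was counted on some computed cases of the class; for further cases it may hold less often.

A basis as small as def2-SVP describes oxidised sulfur poorly. With the geometries unchanged, a better level, ωB97M-V/def2-TZVP, gives reaction energies of -56.3 kcal/mol for the ethoxycarbonyl member and -55.2 kcal/mol for the acetoxymethyl member. By those values the ethoxycarbonyl member has the lower reaction energy.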